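Start with what sits on the reacting atoms: `FC(F)[C:4](C(F)F)=[O+:7][O-:2].CC(C)[OH:9]>>CC(C)[O:9][C:4](C(F)F)(C(F)F)[O:7][OH:2]`. The step drawn here, read from left to right, is an addition of the O-H bond of a single water or alcohol molecule across a carbonyl oxide, computed in the gas phase.

One molecule on the left is the carbonyl oxide. C4 carries two difluoromethyl groups, each with two fluorines and one hydrogen on its carbon, and C4 is double-bonded to O7. O7 has the formal plus charge and is bonded to O2, the terminal oxygen, which has the formal minus charge and carries nothing else. The other molecule on the left is isopropanol, uncharged: O9 stands on the central carbon of the isopropyl group, the carbon with the two methyl groups, and H9 stands on O9. The right side is one neutral molecule with no formal charges. It has an isopropoxy group and a hydroperoxy group on the same carbon, C4, next to the two difluoromethyl groups. Two bonds are new on the product side: C4-O9 forms, joining the alcohol oxygen to the carbon of the carbonyl oxide, and O2-H9 forms on the terminal oxygen. One bond is gone: O9-H9 breaks, as H9 passes from O9 to O2. C4-O7 drops to a single bond.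

The comparison is of electronic energies in the gas phase; by reaction energy is meant the difference between the separate, relaxed molecules of the two sides; both levels are run on one set of geometries, from B3LYP-D3(BJ)/def2-SVP. For this step the calculation gives a reaction energy of -52.5 kcal/mol at B3LYP/def2-SVP and of -58.4 kcal/mol at B3LYP-D3(BJ)/def2-SVP; that is a shift of -5.9 kcal/mol. Over 124 counted steps of this class, shifts run from -6.9 kcal/mol to -2.9 kcal/mol in eight cases of ten, with a median of -4.9 kcal/mol; among those counted, this step lies inside that span. Given a further step of the class, take 4.9 kcal/mol off its reaction energy at B3LYP/def2-SVP to estimate the one at B3LYP-D3(BJ)/def2-SVP, with a margin of 2.0 kcal/mol, as far as that span reaches from the median; it is the shift's spread that the margin measures: how near either level comes to the true value is another matter. For this step the rule yields -52.5 kcal/mol less 4.9 kcal/mol, that is -57.4 kcal/mol, where B3LYP-D3(BJ)/def2-SVP gives -58.4 kcal/mol; the difference, 1.0 kcal/mol, is inside the margin; without the median shift the two values lie 5.9 kcal/mol apart.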